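`[H]/N=[C:5](\[NH-:1])[N@+:3](C)(N)[CH:2]=C`

Bonds to deal with: N1-C2 has to be made and N3-C2 has to be broken, in `[H]/N=[C:5](\[NH-:1])[N@+:3](C)(N)[CH:2]=C>>[H]/N=[C:5](\[NH:1][CH:2]=C)[N:3](C)N`. The class of this step gathers steps that start from one molecule, drawn from two public data sets and recomputed at one level, in each of which, as here, a carbon-nitrogen bond forms and a carbon-nitrogen bond breaks. In the steps of one class the same bonds change and the same ones share an atom; the members have at most 9 non-hydrogen atoms.

The reactant is a single open-chain molecule carrying two formal charges. C5 is the hub: it holds a double bond to an unlabelled nitrogen that bears a hydrogen, plus single bonds to N1 and N3. N1 is a terminal nitrogen with one hydrogen and the formal negative charge. N3 is a four-bonded nitrogen with the formal positive charge, and its four substituents are C5, a methyl group, an amino group and C2. C2 is the substituted end of a vinyl group: it carries one hydrogen and a double bond to a terminal methylene carbon. Counting along the chain, N1 is joined to C5, C5 to N3 and N3 to C2, so N1 stands three bonds from C2 in the reactant. At the saddle point, N1, C2, N3 and C5 are the reacting atoms, joined in a ring of four atoms. In the product, N1-C2 is the new bond: N1 bears a hydrogen, the vinyl group and C5, and carries zero formal charge. N3 is a neutral three-bonded nitrogen bearing C5, the methyl group and the amino group.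

One level throughout, B3LYP-D3(BJ)/def2-SVP, geometries and harmonic frequencies included; 298.15 K, an ideal gas at 1 atm; in this class one molecule passes through the saddle point; each barrier is taken from the minimum at the reactant end of the path. The Gibbs free energy of activation is the electronic barrier plus the changes in zero-point energy and thermal enthalpy, plus the entropy term, which is minus the temperature times the change in entropy. A correction of -0.5 kcal/mol leads from this step's barrier of 27.6 kcal/mol in electronic energy to 27.1 kcal/mol in free energy. -1.8 kcal/mol is the median correction over 49 of the class's steps, and -3.2 kcal/mol to -1.0 kcal/mol holds four in five of them; the step told here lies over that range. With only the electronic barrier of a further step in hand: take off 1.8 kcal/mol, keep 1.4 kcal/mol as margin; at least four of five counted steps lay inside. On this step the rule predicts 25.8 kcal/mol, the calculation finds 27.1 kcal/mol, 1.3 kcal/mol away, inside the margin; the margin is the greater distance from the median to an end of the range, so a step past the end nearer the median may still fall inside it.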